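For the step `FC(F)(F)/[CH:1]=[CH:6]/[CH:4]=[CH2:5].Fc1c(F)c(F)c(C[CH:7]=[O:3])c(F)c1F>>Fc1c(F)c(F)c(C[C@H:7]2[CH2:5][CH:4]=[CH:6][C@@H:1](C(F)(F)F)[O:3]2)c(F)c1F`, what does a change of level of theory do to the barrier and the reaction energy when all the geometries come from one optimisation?

Two new bonds have to be made, C5-C7 and C1-O3. C7-O3, C5-C4 and C6-C1 each drop to a single bond, and C4-C6 rises to a double bond. The chain C1, C6, C4, C5 carries the trifluoromethyl group on C1 and ends in a methylene group at C5, and the aldehyde carbon C7 carries the pentafluorobenzyl group. In the product, O3, C1, C6, C4, C5 and C7 make up a six-membered ring, with its one carbon-carbon double bond between C4 and C6. The step drawn here, read from left to right, is a hetero-Diels-Alder reaction of a diene with a heterodienophile.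

The saddle point and the minima on both sides were optimised at B3LYP-D3(BJ)/def2-SVP in the gas phase. At the saddle point the reacting atoms form a ring of six atoms, and the shape is endo. Every other level enters as a single point on those geometries. What does each of these levels do to the barrier? Which barrier stands at each level? What reaction energy does each level give?

The setting, unless another is named: electronic energy, B3LYP-D3(BJ)/def2-SVP, the gas phase, with a barrier measured from the separated molecules. The levels are taken one functional after another, and within one functional one basis set after another. For the first of the single points, set against B3LYP-D3(BJ)/def2-SVP, B3LYP/6-31G(d)//B3LYP-D3(BJ)/def2-SVP raises the barrier, counted from the separated molecules, by 12.1 kcal/mol; both barriers are in electronic energy in the gas phase. For the next single point, set against B3LYP-D3(BJ)/def2-SVP, PBE0-D3(BJ)/def2-SVP//B3LYP-D3(BJ)/def2-SVP lowers the barrier, counted from the separated molecules, by 1.3 kcal/mol; both barriers are in electronic energy in the gas phase. The level after that differs from this one in its basis set alone, and set against B3LYP-D3(BJ)/def2-SVP, PBE0-D3(BJ)/def2-TZVP//B3LYP-D3(BJ)/def2-SVP raises the barrier, counted from the separated molecules, by 4.2 kcal/mol; both barriers are in electronic energy in the gas phase. Last comes one further functional with its own basis set: set against B3LYP-D3(BJ)/def2-SVP, M06-2X/def2-TZVP//B3LYP-D3(BJ)/def2-SVP raises the barrier, counted from the separated molecules, by 7.9 kcal/mol; both barriers are in electronic energy in the gas phase.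

Now to the barriers themselves, in the same order. The geometry's own level has a barrier that comes to 17.6 kcal/mol in electronic energy above the separated molecules at B3LYP-D3(BJ)/def2-SVP in the gas phase. The first single point yields a barrier that comes to 29.7 kcal/mol in electronic energy above the separated molecules at B3LYP/6-31G(d)//B3LYP-D3(BJ)/def2-SVP in the gas phase. The next one carries a barrier that comes to 16.3 kcal/mol in electronic energy above the separated molecules at PBE0-D3(BJ)/def2-SVP//B3LYP-D3(BJ)/def2-SVP in the gas phase. Its partner with the other basis set shows a barrier that comes to 21.8 kcal/mol in electronic energy above the separated molecules at PBE0-D3(BJ)/def2-TZVP//B3LYP-D3(BJ)/def2-SVP in the gas phase. The closing single point has a barrier that comes to 25.5 kcal/mol in electronic energy above the separated molecules at M06-2X/def2-TZVP//B3LYP-D3(BJ)/def2-SVP in the gas phase.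

The remaining question concerns the two ends of the step, the separate reactants and the finished ring. The geometry's own level puts the step at a reaction energy of -27.9 kcal/mol in electronic energy between the separate, relaxed molecules of the two sides at B3LYP-D3(BJ)/def2-SVP in the gas phase. The first single point yields a reaction energy of -20.2 kcal/mol in electronic energy between the separate, relaxed molecules of the two sides at B3LYP/6-31G(d)//B3LYP-D3(BJ)/def2-SVP in the gas phase. The next one carries a reaction energy of -36.4 kcal/mol in electronic energy between the separate, relaxed molecules of the two sides at PBE0-D3(BJ)/def2-SVP//B3LYP-D3(BJ)/def2-SVP in the gas phase. Its partner with the other basis set shows a reaction energy of -30.8 kcal/mol in electronic energy between the separate, relaxed molecules of the two sides at PBE0-D3(BJ)/def2-TZVP//B3LYP-D3(BJ)/def2-SVP in the gas phase. The closing single point has a reaction energy of -29.2 kcal/mol in electronic energy between the separate, relaxed molecules of the two sides at M06-2X/def2-TZVP//B3LYP-D3(BJ)/def2-SVP in the gas phase.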